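`C[C:2]#[N+:3][C-:7](c1cccc(F)c1)[CH:8]=[CH2:5]`

The bonds at stake are C2-C5, C2-N3, C7-C8 and C8-C5, and the reaction as drawn shows what each of them has to do: `C[C:2]#[N+:3][C-:7](c1cccc(F)c1)[CH:8]=[CH2:5]>>C[C:2]1=[N:3][C:7](c2cccc(F)c2)=[CH:8][CH2:5]1`. C2-C5 is the one new bond, and it joins C2, the carbon that carries the methyl group, to C5, the methylene end of the vinyl group. No bond is cut in the drawing. C2-N3 drops from a triple to a double bond. C8-C5 drops to a single bond. C7-C8 rises to a double bond. C7 keeps the fluorophenyl group throughout, and the formal charges that the reactant has on N3 and C7 are gone from the product. The product as drawn holds a five-membered ring with one nitrogen atom in it.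

The step drawn here, read from left to right, is a 1,5-electrocyclisation of a C-vinyl nitrile ylide.

How high is the barrier of this closure? Is that height one number, or does it move with the kind of energy quoted and with the level of theory applied to a fixed geometry? And where does the path end once the ring stands?

What follows is electronic energy at ωB97M-V/def2-TZVP on geometries from B3LYP-D3(BJ)/def2-SVP in the gas phase wherever nothing else is named, with each barrier counted from the reactant at its lowest located minimum. On that footing the calculation finds a 9.0 kcal/mol barrier in electronic energy above the reactant at its lowest located minimum at ωB97M-V/def2-TZVP//B3LYP-D3(BJ)/def2-SVP in the gas phase. What happens when the zero-point term is counted? The closure then has an 8.5 kcal/mol barrier in electronic energy with zero-point energy above the reactant at its lowest located minimum at ωB97M-V/def2-TZVP//B3LYP-D3(BJ)/def2-SVP in the gas phase. The thermal terms of the enthalpy come next, and with them the saddle point stands at a 7.8 kcal/mol barrier in enthalpy above the reactant at its lowest located minimum at ωB97M-V/def2-TZVP//B3LYP-D3(BJ)/def2-SVP in the gas phase. The free energy in its plain form gives a 9.9 kcal/mol barrier in free energy (harmonic, 1 atm) above the reactant at its lowest located minimum at ωB97M-V/def2-TZVP//B3LYP-D3(BJ)/def2-SVP in the gas phase. A separate treatment of the low modes gives a 9.4 kcal/mol barrier in free energy (low modes after Grimme, 1 atm) above the reactant at its lowest located minimum at ωB97M-V/def2-TZVP//B3LYP-D3(BJ)/def2-SVP in the gas phase.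

The standard state is the reference condition, a fixed gas pressure or a fixed concentration of solute, to which a free energy is referred. With the reference changed, the plain form gives a 9.9 kcal/mol barrier in free energy (harmonic, 1 M) above the reactant at its lowest located minimum at ωB97M-V/def2-TZVP//B3LYP-D3(BJ)/def2-SVP in the gas phase. The low-mode treatment under that same reference gives a 9.4 kcal/mol barrier in free energy (low modes after Grimme, 1 M) above the reactant at its lowest located minimum at ωB97M-V/def2-TZVP//B3LYP-D3(BJ)/def2-SVP in the gas phase.

What of the level of theory, with the geometries held fixed? Set side by side, the barrier in electronic energy above the reactant at its lowest located minimum in the gas phase, always with the saddle point and the minima on both sides as optimised at B3LYP-D3(BJ)/def2-SVP, comes to 11.5 kcal/mol at B3LYP-D3(BJ)/def2-SVP, 11.0 kcal/mol at B3LYP/6-31G(d), 11.7 kcal/mol at M06-2X/def2-TZVP, 10.7 kcal/mol at PBE0-D3(BJ)/def2-SVP and 9.0 kcal/mol at ωB97M-V/def2-TZVP. Each of these levels can also be held against the level that supplied the geometries. For the smallest basis in the comparison, going from B3LYP-D3(BJ)/def2-SVP to B3LYP/6-31G(d)//B3LYP-D3(BJ)/def2-SVP, in electronic energy in the gas phase, moves the barrier, counted from the reactant at its lowest located minimum, by 0.5 kcal/mol, which counts as about the same (this shift includes the effect of dropping the dispersion correction). The next comparison concerns a triple-zeta basis: going from B3LYP-D3(BJ)/def2-SVP to M06-2X/def2-TZVP//B3LYP-D3(BJ)/def2-SVP, in electronic energy in the gas phase, moves the barrier, counted from the reactant at its lowest located minimum, by 0.2 kcal/mol, which counts as about the same. The remaining one stays with the same basis: going from B3LYP-D3(BJ)/def2-SVP to PBE0-D3(BJ)/def2-SVP//B3LYP-D3(BJ)/def2-SVP, in electronic energy in the gas phase, moves the barrier, counted from the reactant at its lowest located minimum, by 0.8 kcal/mol, which counts as about the same.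

Where, then, does the step lead? The closure ends with a -42.9 kcal/mol reaction energy in electronic energy between the minima at the two ends of the path at B3LYP-D3(BJ)/def2-SVP in the gas phase. It also shows a -52.1 kcal/mol reaction energy in electronic energy between the minima at the two ends of the path at ωB97M-V/def2-TZVP//B3LYP-D3(BJ)/def2-SVP in the gas phase.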